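`C[C:8](=O)[NH:4][C:5](O)=[O:2]`

Let us put the bonds on the board. One bond has to be made, C8-O2, which forms, and one has to go, N4-C8, which breaks. That is the whole skeleton of the change as drawn.

The reactant is `C[C:8](=O)[NH:4][C:5](O)=[O:2]`. N4 carries a hydrogen and sits between two carbonyl carbons. On one side is C8, the acetyl carbon with its methyl group. On the other side is C5, which bears a hydroxyl group and the carbonyl oxygen O2. The product is `[H]/[N:4]=[C:5](\O)[O:2][C:8](C)=O`. There the acetyl group hangs on O2, and N4 keeps its hydrogen. In the drawing N4-C5 rises to a double bond, and C5-O2 drops to a single bond. So the acetyl carbon wanders from nitrogen to oxygen across C5, and the reacting atoms C8, N4, C5 and O2 close a ring of four atoms at the transition state.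

What do we want to know? How high is the climb for a shift of this kind through a four-membered ring? Where on the path does the transition state lie? How do the two bonds at C8 stand at the points we look at? And does the path have one stage or several?

Two conventions, so that we all mean the same thing. For the bonds, by bond order is meant the Wiberg bond order in the IAO basis, by charge the IAO charge. For the energies, energies are given in electronic energy at B3LYP-D3(BJ)/def2-SVP in the gas phase, unless something else is named, and a barrier is counted from the minimum at the reactant end of the path.

Now we walk the path from the reactant end. We keep our eyes on C8 and on its two partners, the nitrogen it holds and the oxygen across the ring. The calculation gives a point on the way up: at 24% of the stretch of the path in which the bonds change the electronic energy at B3LYP-D3(BJ)/def2-SVP in the gas phase is 19.8 kcal/mol above the minimum at the reactant end of the path, with C8-O2 at 2.38 Å (bond order 0.03), N4-C8 at 1.48 Å (0.90).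

Next we ask where each of the two bonds passes its midpoint. By the calculation, N4-C8 is half changed at 54% of the stretch of the path in which the bonds change, and C8-O2 is half changed at 64% of that stretch.

Where is the top? The calculation places it plainly: the transition state lies at 62% of that stretch. As for its character, judged by how far the bond changes have come, the transition state is central. On the question of stages, the path runs in one stage.

How high is that top? For the acetyl shift the calculation gives a barrier of 47.9 kcal/mol in electronic energy above the minimum at the reactant end of the path at B3LYP-D3(BJ)/def2-SVP in the gas phase. On the same geometries the calculation also gives a barrier of 46.0 kcal/mol in electronic energy above the minimum at the reactant end of the path at ωB97M-V/def2-TZVP//B3LYP-D3(BJ)/def2-SVP in the gas phase.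

Then we go over the top and look at C8 once again, now on the product side. What do the oxygen and the nitrogen hold of it there? The calculation gives one further point: at 74% of the stretch of the path in which the bonds change the electronic energy at B3LYP-D3(BJ)/def2-SVP in the gas phase is 42.5 kcal/mol above the minimum at the reactant end of the path, with C8-O2 at 1.60 Å (bond order 0.66), N4-C8 at 2.16 Å (0.15).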